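`O=[N+]([O-])[C:2]1=[C:1](C(F)(F)F)[C@@H:10]2[CH:6]=[CH:8][C@@:4]1(Cl)[CH2:5][CH2:11]2>>O=[N+]([O-])[c:2]1[c:4](Cl)[cH:8][cH:6][cH:10][c:1]1C(F)(F)F.[CH2:11]=[CH2:5]`

`C[C@:4]12[CH:8]=[CH:6][C@H:10]([CH2:11][CH2:5]1)[C:1](C(F)(F)F)=[C:2]2[N+](=O)[O-]>>C[c:4]1[cH:8][cH:6][cH:10][c:1](C(F)(F)F)[c:2]1[N+](=O)[O-].[CH2:11]=[CH2:5]`

As drawn, from left to right, either reaction is a retro-Diels-Alder loss of an alkene from a bicyclooctadiene to an arene.

The chloro member and the methyl member share one skeleton and one set of bond changes. Each reactant is a bicyclooctadiene with the bridgehead carbons C4 and C10, joined by three bridges of two carbons each: the alkene carbons C2 and C1, the alkene carbons C8 and C6, and the methylene carbons C5 and C11. C2 bears the nitro group, C1 bears the trifluoromethyl group, and C10 bears a hydrogen. In both reactions, two bonds break as drawn: C4-C5 and C10-C11. The C5 and C11 bridge leaves as ethene, the product common to both reactions, and C11-C5 rises to a double bond. C4-C8, C4-C2, C6-C10 and C10-C1 gain double-bond character, and C1, C2, C4, C8, C6 and C10 make up the benzene ring of the arene. The one group that is changed stands on C4: a chlorine atom in the chloro member, a methyl group in the methyl member. It sits directly on a reacting atom, one end of the breaking bond C4-C5, and C4 is bonded to C2, the carbon with the nitro group. In each arene, the group on C4, the nitro group and the trifluoromethyl group occupy three neighbouring ring carbons, and C8, C6 and C10 carry hydrogen.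

Both levels use one set of geometries, optimised at B3LYP-D3(BJ)/def2-SVP; gaps of 1.0 kcal/mol or less are left uncalled; the two barriers have the same kind of zero: the reactant at its lowest located minimum; the barriers are given in electronic energy, in the gas phase.

For the chloro member the barrier at B3LYP-D3(BJ)/def2-SVP is 29.4 kcal/mol, for the methyl member it is 28.6 kcal/mol; at 0.8 kcal/mol apart the two are too close to call.

At B3LYP-D3(BJ)/def2-TZVP the calculation gives 28.0 kcal/mol for the chloro member and 26.9 kcal/mol for the methyl member: the two lie 1.1 kcal/mol apart, and the methyl member has the lower barrier.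

The barriers move by -1.4 kcal/mol for the chloro member and by -1.7 kcal/mol for the methyl member between B3LYP-D3(BJ)/def2-SVP and B3LYP-D3(BJ)/def2-TZVP: the gap (the methyl member's barrier less the chloro member's) goes from -0.8 kcal/mol to -1.1 kcal/mol and so moves by 0.3 kcal/mol.

Over 130 counted pairs, made of 110 reactions of this class, barriers move by 2.5 kcal/mol in the median, gaps by 0.2 kcal/mol, each taken without its sign; in eight of ten pairs the gap moves by 0.3 kcal/mol at most; where the gap is called at B3LYP-D3(BJ)/def2-SVP, in 61 pairs, the order holds at B3LYP-D3(BJ)/def2-TZVP in 60, turns in none and is too close to call in 1; this pair is among those counted.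

With a further pair of the class in view, take the gap at B3LYP-D3(BJ)/def2-SVP as the estimate of the gap at B3LYP-D3(BJ)/def2-TZVP, usually to within 0.3 kcal/mol; the barriers themselves move at least twice as far: 2.5 kcal/mol in the median against 0.2 kcal/mol; the 0.3 kcal/mol comes from the spread of the gaps' moves and says nothing of the error of either level.

With 0.3 kcal/mol, the move of this pair's gap lies within the allowance of 0.3 kcal/mol; at B3LYP-D3(BJ)/def2-SVP the two are too close to call; at B3LYP-D3(BJ)/def2-TZVP the methyl member has the lower barrier.

How often such an estimate holds was counted on some computed cases of the class; for further cases it may hold less often.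

B3LYP-D3(BJ)/def2-TZVP puts the barriers too low: on the same geometries ωB97M-V/def2-TZVP gives 36.8 kcal/mol for the chloro member and 35.8 kcal/mol for the methyl member.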